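Start with what is drawn: `[CH:7]#[N+:4][NH-:2].Fc1ccccc1[C:6]#[CH:3]>>Fc1ccccc1-[c:6]1[nH:2][n:4][cH:7][cH:3]1`. C6 carries the fluorophenyl ring, with the fluorine on the ring carbon next to the point of attachment, while C3 carries only a hydrogen. On the other partner, C7 and N2 each carry one hydrogen and nothing else; N4 stands between them with a formal positive charge, and N2 bears the formal negative one. Which bonds must be made? C7-C3 and N2-C6 form. The product holds a ring of five atoms.

The step drawn here, read from left to right, is a 1,3-dipolar cycloaddition of a nitrile imine to an alkyne.

What would one expect from the structures alone? The forecaster reasoned that this dipole would be high in energy and poorly stabilized. The forecaster argued that bending the unsubstituted dipole toward the alkyne would cost little, so the barrier should be low. The aryl group should give a reasonable frontier-orbital match. The fluorine should be a weak perturbation of the barrier. For the whole step, the forecaster expected a very large payoff from trading pi bonds for new sigma bonds. It reasoned that the new ring and its conjugation with the aryl group would add to that payoff.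

How high, then, is the barrier, and in which kind of energy? Energies are given in electronic energy at ωB97M-V/def2-TZVP//B3LYP-D3(BJ)/def2-SVP in the gas phase and a barrier is counted from the separated molecules, unless something else is named. The calculation gives an 8.5 kcal/mol barrier in electronic energy above the separated molecules at ωB97M-V/def2-TZVP//B3LYP-D3(BJ)/def2-SVP in the gas phase. The blind forecast of 9.5 kcal/mol for the barrier in electronic energy above the separated molecules at ωB97M-V/def2-TZVP//B3LYP-D3(BJ)/def2-SVP in the gas phase lies 1.0 kcal/mol over the calculated value and counts as a hit.

Is a bare electronic energy the right thing to quote? Take one correction at a time. Zero-point energy brings a 9.4 kcal/mol barrier in electronic energy with zero-point energy above the separated molecules at ωB97M-V/def2-TZVP//B3LYP-D3(BJ)/def2-SVP in the gas phase. Enthalpy brings a 9.0 kcal/mol barrier in enthalpy above the separated molecules at ωB97M-V/def2-TZVP//B3LYP-D3(BJ)/def2-SVP in the gas phase. Free energy is the next kind to test, and here stands a 20.3 kcal/mol barrier in free energy (harmonic, 1 atm) above the separated molecules at ωB97M-V/def2-TZVP//B3LYP-D3(BJ)/def2-SVP in the gas phase. Treating the low modes separately, the calculation arrives at a 21.1 kcal/mol barrier in free energy (low modes after Grimme, 1 atm) above the separated molecules at ωB97M-V/def2-TZVP//B3LYP-D3(BJ)/def2-SVP in the gas phase.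

One choice remains open in a free energy. The standard state of a free energy for dissolved species is the fixed reference concentration at which every species is taken to be present. On that footing stands an 18.4 kcal/mol barrier in free energy (harmonic, 1 M) above the separated molecules at ωB97M-V/def2-TZVP//B3LYP-D3(BJ)/def2-SVP in the gas phase, beside a 19.2 kcal/mol barrier in free energy (low modes after Grimme, 1 M) above the separated molecules at ωB97M-V/def2-TZVP//B3LYP-D3(BJ)/def2-SVP in the gas phase.

Does the height depend on the method? The geometries can stay while the method changes. Level after level on the same structures (the saddle point and the minima on both sides, from B3LYP-D3(BJ)/def2-SVP), the barrier in electronic energy above the separated molecules in the gas phase reads 5.3 kcal/mol at B3LYP-D3(BJ)/def2-SVP, 7.6 kcal/mol at B3LYP-D3(BJ)/def2-TZVP, 6.7 kcal/mol at M06-2X/6-31G(d), 6.6 kcal/mol at PBE0-D3(BJ)/def2-TZVP and 8.5 kcal/mol at ωB97M-V/def2-TZVP. What does each method change against the level of the geometry? With B3LYP-D3(BJ)/def2-SVP as the reference, B3LYP-D3(BJ)/def2-TZVP//B3LYP-D3(BJ)/def2-SVP gives a barrier, counted from the separated molecules, that is 2.3 kcal/mol higher, in electronic energy in the gas phase. In the same comparison, with B3LYP-D3(BJ)/def2-SVP as the reference, M06-2X/6-31G(d)//B3LYP-D3(BJ)/def2-SVP gives a barrier, counted from the separated molecules, that is 1.4 kcal/mol higher, in electronic energy in the gas phase. Likewise, with B3LYP-D3(BJ)/def2-SVP as the reference, PBE0-D3(BJ)/def2-TZVP//B3LYP-D3(BJ)/def2-SVP gives a barrier, counted from the separated molecules, that is 1.3 kcal/mol higher, in electronic energy in the gas phase.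

And what does a continuum around the molecules do? The barrier, counted from the separated molecules, rises by 2.4 kcal/mol on the way from the gas phase into a conductor-like polarizable continuum model of acetonitrile, at B3LYP-D3(BJ)/def2-SVP, in electronic energy. With the second model of that medium, the barrier, counted from the separated molecules, rises by 1.3 kcal/mol on the way from the gas phase into the SMD (solvation model based on density) continuum model of acetonitrile, at B3LYP-D3(BJ)/def2-SVP, in electronic energy. The barrier, counted from the separated molecules, rises by 1.3 kcal/mol on the way from the gas phase into a conductor-like polarizable continuum model of toluene, at B3LYP-D3(BJ)/def2-SVP, in electronic energy. With the second model once more, the barrier, counted from the separated molecules, moves by 0.3 kcal/mol on the way from the gas phase into the SMD (solvation model based on density) continuum model of toluene, at B3LYP-D3(BJ)/def2-SVP, in electronic energy: the two values count as about the same.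

Where does the step lead? The path shows a reaction energy that comes to -107.1 kcal/mol in electronic energy between the minima at the two ends of the path at ωB97M-V/def2-TZVP//B3LYP-D3(BJ)/def2-SVP in the gas phase. The same path shows a reaction energy that comes to -104.7 kcal/mol in electronic energy between the minima at the two ends of the path at B3LYP-D3(BJ)/def2-SVP in the gas phase. The two sides show a reaction energy that comes to -113.0 kcal/mol in electronic energy between the separate, relaxed molecules of the two sides at ωB97M-V/def2-TZVP//B3LYP-D3(BJ)/def2-SVP in the gas phase. On the energy of the whole step, the blind forecast of -86.0 kcal/mol for the reaction energy in electronic energy between the separate, relaxed molecules of the two sides at ωB97M-V/def2-TZVP//B3LYP-D3(BJ)/def2-SVP in the gas phase lies 27.0 kcal/mol over the calculated value.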